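Let us begin with what the forecaster could see, and what not. It had the drawn reaction, `C[CH2:2][CH:5](C)[C:3](=O)O>>C/[CH:2]=[CH:5]/C.O=[CH:3]O`, the list of bonds that change, and the method. It had no computed number. You can read the same things off the structures. The acid `C[CH2:2][CH:5](C)[C:3](=O)O` falls apart into the alkene `C/[CH:2]=[CH:5]/C` and the small acid `O=[CH:3]O`. H2 leaves C2 and ends up on the carboxyl carbon C3. C2-H2 breaks, C3-H2 forms, C5-C3 breaks, and C5-C2 rises to a double bond. Which atoms make up the ring at the saddle point? C2, H2, C3 and C5, a ring of four atoms.

What did the forecaster make of that? The forecaster reasoned that a hydrogen passing between two carbons in so small a ring would have poor orbital overlap throughout. It expected the barrier to be very high for that reason. It thought the alkyl groups on C2 and C5 would bring the barrier down a little by steadying the developing double bond. It also thought the carboxyl carbon could help by accepting the hydrogen. For the geometry, the forecaster pictured C5-C3 as stretched well beyond a single bond though not yet severed, since the alkene should already have double-bond character to pay for the cleavage. It expected C3-H2 to be roughly midway in its transfer. The forecaster judged that cleavage and transfer would advance together, so the transition state should be central.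

Now to the calculation, and you start with the geometry. How long is the new bond to hydrogen? The optimised saddle point has C3-H2 measuring 1.24 Å at the transition state, and in the product it settles as C3-H2 measuring 1.11 Å at the product end of the path. On that distance, the blind forecast of 1.45 Å for C3-H2 at the transition state came out 0.21 Å too long. The bond that gives up the hydrogen begins as C2-H2 measuring 1.10 Å at the reactant end of the path and appears at the saddle point as C2-H2 measuring 1.61 Å at the transition state. Next comes the carbon-carbon bond to the carboxyl group. The computed path starts with C5-C3 measuring 1.52 Å at the reactant end of the path and passes through C5-C3 measuring 1.76 Å at the transition state. The forecast of 2.15 Å for C5-C3 came out 0.39 Å too long.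

How high is the climb? A word on conventions: energies are given in electronic energy at B3LYP-D3(BJ)/def2-SVP in the gas phase, unless something else is named, and a barrier is counted from the minimum at the reactant end of the path. The fragmentation has a barrier in electronic energy above the minimum at the reactant end of the path at B3LYP-D3(BJ)/def2-SVP in the gas phase that comes to 99.5 kcal/mol. For the height, the blind forecast of 76.0 kcal/mol for the barrier in electronic energy above the minimum at the reactant end of the path at B3LYP-D3(BJ)/def2-SVP in the gas phase came out 23.5 kcal/mol too low.

Where on the path does the saddle point stand? You need one more convention here: the charges are IAO charges and the bond orders are of Wiberg's kind, in the IAO basis. Bond by bond, C3-H2 stands at 67% of its change in bond order at the transition state, C2-H2 stands at 76% of its change in bond order, and C5-C3 stands at 35% of its change in bond order. The hydrogen transfer thus runs ahead of the C5-C3 cleavage, against the forecaster's guess that the two would advance together. In the calculation, the three forming and breaking bonds have made 59% of their change in bond order on average. As to position, the blind forecast that the transition state would be central holds: this is a central transition state.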